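The bonds to be made and broken can be read off the reaction as drawn: `FC(F)(F)/[CH:4]=[CH:6]/[CH:7]=[CH2:3].O=[N+]([O-])/[CH:5]=[CH:8]/C(F)(F)F>>O=[N+]([O-])[C@H:5]1[CH2:3][CH:7]=[CH:6][C@@H:4](C(F)(F)F)[C@@H:8]1C(F)(F)F`. Two bonds form, C3-C5 and C4-C8, and no pair of atoms comes apart. C3-C7 and C6-C4 each drop to a single bond, C7-C6 rises to a double bond, and C5-C8 drops to a single bond. C5 carries the nitro group, while C4 and C8 each carry a trifluoromethyl group. The product holds a ring of six carbons.

As drawn, from left to right, this step is a Diels-Alder reaction.

The saddle point is the endo one, with the nitro group as reference, and at this saddle point the reacting atoms form a ring of six atoms. It was optimised at B3LYP-D3(BJ)/def2-SVP, as were the minima on both sides. Every other level below is a single point on those geometries. Two questions are open. How high is the barrier at the geometry's own level, and what does each other level give for the same saddle point?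

Take the geometry's own level to begin with. The setting, unless another is named: electronic energy, B3LYP-D3(BJ)/def2-SVP, the gas phase, with a barrier measured from the separated molecules. The calculation gives a barrier of 7.4 kcal/mol above the separated molecules, in electronic energy at B3LYP-D3(BJ)/def2-SVP in the gas phase. For the whole step it finds a reaction energy that comes to -53.1 kcal/mol between the separate, relaxed molecules of the two sides, in electronic energy at B3LYP-D3(BJ)/def2-SVP in the gas phase.

What happens when the basis set alone is exchanged? The single points yield a barrier of 6.8 kcal/mol above the separated molecules, in electronic energy at B3LYP-D3(BJ)/6-31G(d)//B3LYP-D3(BJ)/def2-SVP in the gas phase. The step as a whole comes to a reaction energy that comes to -51.8 kcal/mol between the separate, relaxed molecules of the two sides, in electronic energy at B3LYP-D3(BJ)/6-31G(d)//B3LYP-D3(BJ)/def2-SVP in the gas phase. Going from B3LYP-D3(BJ)/def2-SVP to B3LYP-D3(BJ)/6-31G(d)//B3LYP-D3(BJ)/def2-SVP, in electronic energy in the gas phase, moves the barrier, counted from the separated molecules, by 0.6 kcal/mol: the two values count as about the same.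

The next level keeps that basis set and carries no dispersion term in its name. What does it give? On the same geometries there is a barrier of 18.9 kcal/mol above the separated molecules, in electronic energy at B3LYP/6-31G(d)//B3LYP-D3(BJ)/def2-SVP in the gas phase. Across the step, this single point yields a reaction energy that comes to -40.5 kcal/mol between the separate, relaxed molecules of the two sides, in electronic energy at B3LYP/6-31G(d)//B3LYP-D3(BJ)/def2-SVP in the gas phase. Going from B3LYP-D3(BJ)/def2-SVP to B3LYP/6-31G(d)//B3LYP-D3(BJ)/def2-SVP, in electronic energy in the gas phase, raises the barrier, counted from the separated molecules, by 11.5 kcal/mol.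

One question remains: what comes of exchanging the functional while the def2-SVP basis set of the geometry's own level stays in place? The answer for the saddle point is a barrier of 6.0 kcal/mol above the separated molecules, in electronic energy at PBE0-D3(BJ)/def2-SVP//B3LYP-D3(BJ)/def2-SVP in the gas phase. For the two sides, the calculation has a reaction energy that comes to -63.0 kcal/mol between the separate, relaxed molecules of the two sides, in electronic energy at PBE0-D3(BJ)/def2-SVP//B3LYP-D3(BJ)/def2-SVP in the gas phase. Going from B3LYP-D3(BJ)/def2-SVP to PBE0-D3(BJ)/def2-SVP//B3LYP-D3(BJ)/def2-SVP, in electronic energy in the gas phase, lowers the barrier, counted from the separated molecules, by 1.4 kcal/mol. Outside that comparison, ωB97M-V/def2-TZVP, which benchmarks usually find more accurate, gives this step a barrier of 15.9 kcal/mol and a reaction energy of -52.3 kcal/mol on the same geometries.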